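Which groups sit on or next to the reacting atoms of `CC(=O)c1cc[n:3]cc1.[CH2:2]1[O:4][O:5]1>>CC(=O)c1cc[n+:3]([O-:4])cc1.[CH2:2]=[O:5]`? The ring nitrogen N3 of `CC(=O)c1cc[n:3]cc1` bears no substituent, and each of its two ring neighbours is a carbon with one hydrogen. The acetyl group stands on the ring carbon three bonds from N3 along either side of the six-membered ring.

What does the other molecule bring? `[CH2:2]1[O:4][O:5]1` is a three-membered ring of C2, O4 and O5. C2 bears two hydrogens, and each oxygen has only its two ring bonds.

As drawn, from left to right, this step is an oxidation of a pyridine at nitrogen to its N-oxide by a dioxirane.

Which bonds change between these atoms? N3-O4 forms, and this joins the ring nitrogen to one oxygen of the three-membered ring. O4-O5 breaks and O4-C2 breaks, so that ring is lost. O5-C2 rises to a double bond.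

What is new on the right? In `CC(=O)c1cc[n+:3]([O-:4])cc1`, O4 is bonded to N3 alone and bears a formal negative charge, while N3 bears a formal positive charge. The second product, `[CH2:2]=[O:5]`, is formaldehyde, a molecule of C2 and O5.

B3LYP-D3(BJ)/def2-SVP for energies, geometries and harmonic frequencies alike, ideal gases at 298.15 K and 1 atm each; in this class two molecules meet at the saddle point, and barriers count from the separated molecules.

From electronic to Gibbs free energy a barrier adds three changes: zero-point energy, thermal enthalpy, and entropy times minus the temperature.

This step's barrier: 11.5 kcal/mol in electronic energy, 21.7 kcal/mol in free energy; the correction is +10.2 kcal/mol.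

By itself the entropy term is +10.3 kcal/mol: two molecules that moved freely are one unit at the saddle point, and that motion is now vibration.

33 of this class's steps give a median correction of +11.9 kcal/mol; their middle four fifths span +9.9 kcal/mol to +12.5 kcal/mol; the step told here lies inside that range.

The electronic barrier of a further step, raised by 11.9 kcal/mol, estimates the barrier in free energy; the margin, 2.0 kcal/mol, was enough for at least four in five counted steps.

The rule's answer for this step is 23.4 kcal/mol, the calculated barrier 21.7 kcal/mol; they part by 1.7 kcal/mol: inside the margin.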